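Let us start with what is drawn. The dipole `[CH2:8]=[N+:9]=[N-:1]` has a methylene end, C8, a central nitrogen, N9, and a terminal nitrogen, N1. The alkene `[CH2:2]=[C:4](OC(C)=O)C(=O)OC` carries a methyl ester group and an acetoxy group on C4, while C2 is a plain methylene end. In the product `COC(=O)[C:4]1(OC(C)=O)[CH2:8][N:9]=[N:1][CH2:2]1` we see a ring of five atoms, so C8-C4 forms and N1-C2 forms, and C4-C2 and C8-N9 each drop to a single bond.

What would one say with no computer at hand? The forecaster reasoned that the carbon end of the dipole would normally go to the alkene carbon away from the ester group. It reasoned that bonding to C4 should therefore be the poorer electronic pairing, and that the two groups already on C4 should get in the way. The forecaster thought the s-cis ester carbonyl would sit near the incoming dipole and should add to the cost. For the reaction energy, the forecaster argued that trading two pi bonds for two sigma bonds should release a great deal of energy. It reasoned that the ester's lost conjugation with the alkene would trim that gain slightly.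

Now we need a convention: energies are given in electronic energy at ωB97M-V/def2-TZVP//B3LYP-D3(BJ)/def2-SVP in the gas phase, unless something else is named, and a barrier is counted from the separated molecules. For this saddle point we write on the board a barrier in electronic energy above the separated molecules at ωB97M-V/def2-TZVP//B3LYP-D3(BJ)/def2-SVP in the gas phase that comes to 14.0 kcal/mol. The blind forecast of 15.0 kcal/mol for the barrier in electronic energy above the separated molecules at ωB97M-V/def2-TZVP//B3LYP-D3(BJ)/def2-SVP in the gas phase was 1.0 kcal/mol too high, which counts as a hit. Across to the product we have a reaction energy of -40.2 kcal/mol in electronic energy between the separate, relaxed molecules of the two sides at ωB97M-V/def2-TZVP//B3LYP-D3(BJ)/def2-SVP in the gas phase. On that side of the board, the blind forecast of -36.0 kcal/mol for the reaction energy in electronic energy between the separate, relaxed molecules of the two sides at ωB97M-V/def2-TZVP//B3LYP-D3(BJ)/def2-SVP in the gas phase was 4.2 kcal/mol too high.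

The same saddle point carries other numbers too: with the saddle point and the minima on both sides kept as optimised at B3LYP-D3(BJ)/def2-SVP, the barrier in electronic energy above the separated molecules in the gas phase comes to 10.8 kcal/mol at B3LYP-D3(BJ)/def2-SVP, 13.1 kcal/mol at M06-2X/6-311+G(d,p), 11.6 kcal/mol at PBE0-D3(BJ)/def2-TZVP, 16.5 kcal/mol at ωB97X-D/def2-TZVP and 14.0 kcal/mol at ωB97M-V/def2-TZVP. We go through them against the geometry's own level, one at a time. In electronic energy in the gas phase, the change from B3LYP-D3(BJ)/def2-SVP to PBE0-D3(BJ)/def2-TZVP//B3LYP-D3(BJ)/def2-SVP moves the barrier, counted from the separated molecules, by 0.8 kcal/mol, which counts as about the same. Next in our row, in electronic energy in the gas phase, the change from B3LYP-D3(BJ)/def2-SVP to M06-2X/6-311+G(d,p)//B3LYP-D3(BJ)/def2-SVP raises the barrier, counted from the separated molecules, by 2.3 kcal/mol. And for the remaining functional, in electronic energy in the gas phase, the change from B3LYP-D3(BJ)/def2-SVP to ωB97X-D/def2-TZVP//B3LYP-D3(BJ)/def2-SVP raises the barrier, counted from the separated molecules, by 5.7 kcal/mol.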